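`CC[C@:9]1(C2OCCO2)[CH2:6][C:2](=O)[O:4]1`

A: Start with what sits on the ring. C9 carries an ethyl group and a dioxolane ring, and its other two bonds go to O4 and to the methylene carbon C6. C2 carries the carbonyl oxygen and stands between C6 and O4. The lactone ring has four atoms.

B: And what does the step do to that ring?

A: The step as drawn runs `CC[C@:9]1(C2OCCO2)[CH2:6][C:2](=O)[O:4]1>>CC[C:9](C1OCCO1)=[O:4].O=[C:2]=[CH2:6]`.

A: The step drawn here, read from left to right, is a [2+2] cycloreversion of a beta-lactone to a ketene and a carbonyl compound.

B: Which bonds go?

A: C6-C9 breaks and O4-C2 breaks. C6-C2 rises to a double bond in the ketene, and C9-O4 rises to a double bond in the ketone. One molecule stands on the left and two on the right.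

B: So the ring atoms divide into two pairs?

A: Yes. C9 and O4 go into the ketone, with the ethyl group and the dioxolane ring still on C9. C6 and C2 go into the ketene, with the carbonyl oxygen still on C2. C9 is drawn with a set configuration, and in the ketone it carries no such mark.

B: Before any numbers, what would one expect from these structures?

A: The forecaster reasoned that the ring would split through a single transition state, with no intermediate. It argued that nothing would stop the path halfway once the ring was cut.

B: Which bond should give way first?

A: The forecaster reasoned that stretching C6-C9 would put positive character on C9, and that the lone pairs of O4 would stabilize it. It thought that the negative character left on C6 would spread onto the ester carbonyl. The forecaster concluded that C6-C9 should go first and that O4-C2 should trail, breaking only as the oxygen lone pair collapsed into the new carbonyl at C9. The forecaster pictured an uneven path that should still run as one concerted stage.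

B: And how high should the top be, and where should it lie?

A: The forecaster reasoned that ketene would be a costly fragment to make, and that two sigma bonds would be traded for two pi bonds. It expected the alkyl and dioxolanyl groups on C9 to pull the barrier down somewhat, since they should stabilize the developing cationic character and the ketone. The forecaster judged that charge separation would peak near the middle of the path, and that the transition state should sit centrally between the two ends.

B: Then to the calculation. What are the terms of the count?

A: Barriers are counted from the minimum at the reactant end of the path; unless something else is named they are given in electronic energy, in the gas phase, at B3LYP-D3(BJ)/def2-SVP. Bond orders are Wiberg bond orders in the IAO basis.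

B: What do the two breaking ring bonds look like on the way up?

A: Their lengths and bond orders are the things to look at. 24% into the stretch of the path in which the bonds change, the electronic energy at B3LYP-D3(BJ)/def2-SVP in the gas phase stands at 35.2 kcal/mol above the minimum at the reactant end of the path; C6-C9 is 1.96 Å long (bond order 0.78), O4-C2 is 1.44 Å long (0.89).

B: And the top of the climb?

A: The climb comes out as a barrier of 52.2 kcal/mol in electronic energy above the minimum at the reactant end of the path at B3LYP-D3(BJ)/def2-SVP in the gas phase. Beside it stands a barrier of 57.0 kcal/mol in electronic energy above the minimum at the reactant end of the path at ωB97M-V/def2-TZVP//B3LYP-D3(BJ)/def2-SVP in the gas phase. On the height, the blind forecast of 52.0 kcal/mol for the barrier in electronic energy above the minimum at the reactant end of the path at B3LYP-D3(BJ)/def2-SVP in the gas phase lies 0.2 kcal/mol under the calculated value and counts as a hit.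

B: Where on the stretch does the saddle point sit?

A: The transition state comes at 57% of the stretch of the path in which the bonds change. The blind forecast that the transition state would be central does not hold: judged by how far the bond changes have come, the transition state is late.

B: Does the path pause anywhere on the way?

A: The forecast that the path would run in one stage holds: the path has a single stage.

B: Do the two ring bonds change together or one after the other?

A: C6-C9 is half changed at 46% of the stretch of the path in which the bonds change, and O4-C2 is half changed at 56% of that stretch. For the sequence of the two, the blind forecast that C6-C9 would change before O4-C2 along the path has the numbers leaning its way: they put C6-C9 ahead, though not by enough on every measure for a firm call.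

B: What remains of those bonds on the other side of the saddle point?

A: Look at the same two lengths and bond orders once more. 96% into the stretch of the path in which the bonds change, the electronic energy at B3LYP-D3(BJ)/def2-SVP in the gas phase stands at 38.8 kcal/mol above the minimum at the reactant end of the path; C6-C9 is 2.67 Å long (bond order 0.03), O4-C2 is 2.19 Å long (0.10). The point at 96% of that stretch is not the path's end: its energy stands 15.4 kcal/mol above the minimum at the product end of the path. The calculation gives a reaction energy of 23.4 kcal/mol in electronic energy between the minima at the two ends of the path at B3LYP-D3(BJ)/def2-SVP in the gas phase.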